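`Clc1ccc([C:6]([O:8][CH2:5][C:4]#[CH:2])=[CH2:3])cc1`

Notes to self on this one. C6 carries the para-chlorinated phenyl ring, a double bond to the methylene end C3, and the ether oxygen O8. O8 is joined to the methylene carbon C5, and C5 sits on the alkyne carbon C4, whose far end is C2. As drawn, the step is `Clc1ccc([C:6]([O:8][CH2:5][C:4]#[CH:2])=[CH2:3])cc1>>Clc1ccc([C:6](=[O:8])[CH2:3][CH:2]=[C:4]=[CH2:5])cc1`.

Reading across the arrow: C3-C2 forms and O8-C5 breaks. C6-O8 rises to a double bond, C3-C6 drops to a single bond and C5-C4 rises to a double bond. C4-C2 goes from triple to double as drawn. At the transition state the reacting atoms form a ring of six atoms. As drawn, from left to right, this step is a propargyl Claisen-type [3,3]-sigmatropic rearrangement to an allene.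

The forecaster reasoned that six electrons would move around this ring in a neutral pericyclic shift. The forecaster argued that the aryl group on C6 would stabilise the developing carbonyl character and slightly lower the barrier. It thought that no strong acceleration would be at work beyond that. The forecaster reasoned that the new carbonyl would drive the step downhill, but it thought the allene would mute that gain. The forecaster concluded that the step would be clearly exothermic.

Time for energies. Energies are given in electronic energy at ωB97M-V/def2-TZVP//B3LYP-D3(BJ)/def2-SVP in the gas phase, unless something else is named, and a barrier is counted from the reactant at its lowest located minimum. The calculation finds a barrier of 29.5 kcal/mol in electronic energy above the reactant at its lowest located minimum at ωB97M-V/def2-TZVP//B3LYP-D3(BJ)/def2-SVP in the gas phase. The blind forecast of 30.0 kcal/mol for the barrier in electronic energy above the reactant at its lowest located minimum at ωB97M-V/def2-TZVP//B3LYP-D3(BJ)/def2-SVP in the gas phase lies 0.5 kcal/mol over the calculated value and counts as a hit.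

Now the kinds of energy, one at a time. Zero-point energy is the first correction, and with it the step has a barrier of 28.3 kcal/mol in electronic energy with zero-point energy above the reactant at its lowest located minimum at ωB97M-V/def2-TZVP//B3LYP-D3(BJ)/def2-SVP in the gas phase. Going from electronic energy to electronic energy with zero-point energy at B3LYP-D3(BJ)/def2-SVP in the gas phase lowers the barrier, counted from the reactant at its lowest located minimum, by 1.2 kcal/mol.

The enthalpy of activation is the enthalpy difference between the transition state and the reactant: electronic energy plus zero-point energy, thermal energy and the pressure-volume term. On that scale the step has a barrier of 27.8 kcal/mol in enthalpy above the reactant at its lowest located minimum at ωB97M-V/def2-TZVP//B3LYP-D3(BJ)/def2-SVP in the gas phase. Going from electronic energy to enthalpy at B3LYP-D3(BJ)/def2-SVP in the gas phase lowers the barrier, counted from the reactant at its lowest located minimum, by 1.7 kcal/mol.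

Free energy comes next, and the harmonic treatment gives a barrier of 28.9 kcal/mol in free energy (harmonic, 1 atm) above the reactant at its lowest located minimum at ωB97M-V/def2-TZVP//B3LYP-D3(BJ)/def2-SVP in the gas phase. Going from electronic energy to free energy (harmonic, 1 atm) at B3LYP-D3(BJ)/def2-SVP in the gas phase moves the barrier, counted from the reactant at its lowest located minimum, by 0.6 kcal/mol, which counts as about the same. Treating the low modes after Grimme gives a barrier of 28.8 kcal/mol in free energy (low modes after Grimme, 1 atm) above the reactant at its lowest located minimum at ωB97M-V/def2-TZVP//B3LYP-D3(BJ)/def2-SVP in the gas phase. The molar standard state gives a barrier of 28.9 kcal/mol in free energy (harmonic, 1 M) above the reactant at its lowest located minimum at ωB97M-V/def2-TZVP//B3LYP-D3(BJ)/def2-SVP in the gas phase. With the Grimme low modes, that standard state gives a barrier of 28.8 kcal/mol in free energy (low modes after Grimme, 1 M) above the reactant at its lowest located minimum at ωB97M-V/def2-TZVP//B3LYP-D3(BJ)/def2-SVP in the gas phase.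

Where it leads: a ketone at C6 and an allene across C2, C4 and C5. The path ends with a reaction energy of -27.5 kcal/mol in electronic energy between the minima at the two ends of the path at ωB97M-V/def2-TZVP//B3LYP-D3(BJ)/def2-SVP in the gas phase. It also carries a reaction energy of -29.8 kcal/mol in electronic energy between the minima at the two ends of the path at B3LYP-D3(BJ)/def2-SVP in the gas phase. The two sides show a reaction energy of -25.7 kcal/mol in electronic energy between the separate, relaxed molecules of the two sides at ωB97M-V/def2-TZVP//B3LYP-D3(BJ)/def2-SVP in the gas phase. The blind forecast of -15.0 kcal/mol for the reaction energy in electronic energy between the separate, relaxed molecules of the two sides at ωB97M-V/def2-TZVP//B3LYP-D3(BJ)/def2-SVP in the gas phase lies 10.7 kcal/mol over the calculated value.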